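`C[C:8](=[CH2:6])[C:3](N)(O)[NH:5]C`

The ring of atoms in which the bonds change, four atoms at the saddle point, runs through C3, C6, C8 and N5 in this reaction: `C[C:8](=[CH2:6])[C:3](N)(O)[NH:5]C>>C[C:8]1([NH:5]C)[CH2:6][C:3]1(N)O`. The steps of one class all share one pattern of changing bonds between the same elements; in this step a carbon-carbon bond forms, a carbon-nitrogen bond forms, a carbon-nitrogen bond breaks and a carbon-carbon double bond becomes a single bond; the members are steps that start from one molecule, taken from two public data sets and computed anew. Of a structure only the changing bonds, and which of them have an atom in common, decide on membership; 10 non-hydrogen atoms is the largest member's size.

The reactant is a single open-chain molecule built on a terminal alkene. C6 is the methylene end of the double bond. C8, the other end, carries a methyl group and is joined by a single bond to C3. C3 is a saturated carbon that bears three groups besides C8: an amino group, a hydroxyl group and a methylamino group, whose nitrogen is N5. The methylamino group is tied to the carbon skeleton through C3-N5 alone.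

In this step C3-N5 breaks, and the methylamino group now stands on C8 through the new bond N5-C8. C3-C6 forms, a new bond between the methylene end and the carbon that held the methylamino group. C8-C6 drops to a single bond. The product is a cyclopropane, with C3, C6 and C8 as its ring of three carbons. C8 now bears the methyl and methylamino groups, C3 the amino and hydroxyl groups, and C6 is the ring methylene.

Measured from the minimum at the reactant end of the path, the two barriers share one level, B3LYP-D3(BJ)/def2-SVP in the gas phase, which also gave geometries and harmonic frequencies; in this class one molecule passes through the saddle point. Zero-point energy is what a molecule's vibrations keep at absolute zero; a barrier takes in its change from starting point to saddle point. A correction of -3.9 kcal/mol leads from this step's barrier of 78.0 kcal/mol in electronic energy to 74.1 kcal/mol with zero-point energy. -2.0 kcal/mol is the median correction over 180 of the class's steps, and -3.8 kcal/mol to -1.2 kcal/mol holds four in five of them; the step told here lies under that range. On a further step of the class take 2.0 kcal/mol off the electronic barrier and keep a margin of 1.8 kcal/mol: that held in at least four of five counted steps. Applied here the rule yields 76.0 kcal/mol, the calculation 74.1 kcal/mol; that leaves 1.9 kcal/mol, which is outside the margin.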